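All the forecaster had to go on was the drawing of the reaction, the bonds that change, the level and the medium; it saw no energy, no length and no charge from the calculation. The step as drawn is `[N-:3]=[N+:2]=[O:8].CC(=O)N(C)C[C:5]#[CH:9]>>CC(=O)N(C)C[c:5]1[o:8][n:2][n:3][cH:9]1`. As drawn, from left to right, this step is a 1,3-dipolar cycloaddition of nitrous oxide to an alkyne. Partner A is `[N-:3]=[N+:2]=[O:8]`, which bears N2, N3 and O8, and partner B is `[CH:9]#[C:5]CN(C)C(C)=O`, which bears C5 and C9.

Reading the drawing comes next. N3 and O8 are the two ends of partner A, with N2 in the middle. The triple bond of partner B runs between C5 and C9. C9 carries a hydrogen, and C5 carries the methylene that leads to the amide nitrogen. O8 joins C5 and N3 joins C9, so a five-membered ring closes, with N2 between O8 and N3. Two new bonds form, O8-C5 and N3-C9.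

The forecaster judged partner A a poor dipole. It reasoned that the end atoms would be neither very nucleophilic nor very electrophilic. It also reasoned that bending the linear molecule toward the ring would cost that molecule its stability. Partner B should offer little help as a plain terminal alkyne. The forecaster concluded that the barrier should pay for this poor orbital match. It reasoned that N3 would be the softer end of the dipole and C9 the more open, more electrophilic carbon. It expected N3-C9 to be the more advanced bond at the transition state. O8-C5 should trail, with the oxygen less willing to bond and C5 carrying the side chain. The forecaster assumed only moderate heat of reaction. With that and its view of the barrier, the transition state should sit midway along the path.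

Now for the calculation. Unless something else is named, barriers are counted from the complex of the two partners and given in electronic energy with zero-point energy, in the gas phase, at ωB97M-V/def2-TZVP//B3LYP-D3(BJ)/def2-SVP. The calculation gives a barrier of 30.3 kcal/mol above the complex of the two partners, in electronic energy with zero-point energy at ωB97M-V/def2-TZVP//B3LYP-D3(BJ)/def2-SVP in the gas phase. The blind forecast of 27.0 kcal/mol for the barrier in electronic energy with zero-point energy above the complex of the two partners at ωB97M-V/def2-TZVP//B3LYP-D3(BJ)/def2-SVP in the gas phase was 3.3 kcal/mol too low. The step closes with a reaction energy that comes to -40.9 kcal/mol between the minima at the two ends of the path, in electronic energy with zero-point energy at ωB97M-V/def2-TZVP//B3LYP-D3(BJ)/def2-SVP in the gas phase.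

What does the climb pay for? Pulling each partner into its transition-state shape has a price, and the electronic distortion energy of partner B at B3LYP-D3(BJ)/def2-SVP in the gas phase, 8.1 kcal/mol, is smaller than that of partner A, 29.9 kcal/mol. Set against it stands an electronic interaction energy of -16.3 kcal/mol between the two distorted partners at the transition state at B3LYP-D3(BJ)/def2-SVP in the gas phase. On the frontier orbitals, the gap from the HOMO of partner B to the LUMO of partner A at B3LYP-D3(BJ)/def2-SVP, 6.2 eV, is smaller than the gap from the HOMO of partner A to the LUMO of partner B at B3LYP-D3(BJ)/def2-SVP, 9.8 eV.

Turning to the geometry, the optimised structure has an N3-C9 distance of 2.01 Å at the transition state. The forecast of 2.15 Å for N3-C9 was 0.14 Å too long, which counts as a hit. The other new bond shows an O8-C5 distance of 2.15 Å. The forecast of 2.45 Å for O8-C5 was 0.30 Å too long. For scale, the finished ring has an O8-C5 distance of 1.33 Å at the product end of the path and an N3-C9 distance of 1.37 Å. Along the path the bonds change in one stage.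

Next, the bonds themselves. By bond order is meant the Wiberg bond order in the IAO basis, by charge the IAO charge, at B3LYP-D3(BJ)/def2-SVP. On charge, partner B has given up 0.10 e of charge at the transition state, and partner A has taken up 0.10 e of charge at the transition state. Bonds inside the partners show an O8-N2 bond order of 1.42 at the transition state, an N2-N3 bond order of 2.13 and a C5-C9 bond order of 2.48. For the new bonds, the bond order of N3-C9 at the transition state, 0.39, is larger than that of O8-C5, 0.27. As a share of the whole change, O8-C5 stands at 22% of its change in bond order at the transition state, and N3-C9 stands at 31% of its change in bond order. On average the two forming bonds stand at 27% of their change in bond order. The blind forecast that the transition state would be central does not hold: the transition state is early.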